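The ring of atoms in which the bonds change is five atoms around at the saddle point, and here is the reaction it belongs to: `[CH:5]#[N+:9][NH-:1].COC[CH:4]=[CH2:2]>>COC[C@H:4]1[NH:1][N:9]=[CH:5][CH2:2]1`. Take the three-atom partner. C5 carries one hydrogen and is triply bonded to N9, N9 carries the formal plus charge, and N1 next to it carries one hydrogen and the formal minus charge. That makes it the parent nitrile imine, a chain of three heavy atoms, C5, N9 and N1, with a free end on each side. Now the other partner. C4 and C2 are joined by a double bond, C2 is a bare methylene end, and C4 carries one hydrogen and the methoxymethyl group. The ether oxygen stands outside the reacting atoms and is drawn the same on both sides.

Now the product, read round the ring: C4 is bonded to N1, N1 to N9, N9 to C5, C5 to C2, and C2 back to C4. That is a five-membered ring, and it holds all three atoms of the chain and both carbons of the double bond.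

Which bonds have to change? The ends of the chain meet the ends of the double bond, and the pairing as drawn puts C5 on the methylene end C2 and N1 on the substituted carbon C4. So C5-C2 forms and N1-C4 forms: two new bonds. C5-N9 drops to a double bond and C2-C4 drops to a single bond. N9-N1 is drawn single on both sides. Hydrogen count: C5 keeps one, N1 keeps one, C2 keeps two, C4 keeps one. Nothing leaves, so the product is a plain adduct, and it is drawn with no formal charges at all. C4 is a stereocentre in the product, drawn as one configuration.

No structure was relaxed in a solvent: each number there rests on single points at the gas-phase geometries and is set against the gas phase; energies are electronic, at B3LYP-D3(BJ)/def2-SVP, the barrier counted from the complex of the two partners; 0.5 kcal/mol or less counts as about the same. The calculation gives this step a barrier of 8.7 kcal/mol in the gas phase. In acetonitrile the conductor-like model raises the barrier by 0.9 kcal/mol and SMD raises it by 0.4 kcal/mol: the second counts as about the same as in the gas phase. In toluene the conductor-like model raises the barrier by 0.5 kcal/mol and SMD lowers it by 0.1 kcal/mol: both count as about the same as in the gas phase. Acetonitrile and toluene leave the barrier about where the other does, 0.4 kcal/mol apart, both in the conductor-like model. The charges are IAO charges. The labelled atoms are, as drawn, C5, N9 and N1 of the chain and C4 and C2 of the double bond; at them C5-C2 and N1-C4 form, C5-N9 drops to a double bond, C2-C4 drops to a single bond, and N9-N1 is drawn single on both sides. At the transition state the labelled atoms bear 0.21 e less charge, signs aside, than at the reactant end of the path. Take 100 steps computed alike whose labelled atoms bear over 0.10 e less charge, signs aside, at the transition state: acetonitrile in the conductor-like model lowers the barrier in 31 of them, leaves it about the same in 36 and raises it in 33; this step is among the 33 with the higher barrier; in SMD acetonitrile leaves this step's barrier about the same.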